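In the reaction `FC(F)[C:2]#[N+:8][S-:3].C[C:5](C)=[CH:1]C1CC1>>C[C:5]1(C)[S:3][N:8]=[C:2](C(F)F)[C@H:1]1C1CC1`, the bonds to be made are C2-C1 and S3-C5, and none breaks. The step drawn here, read from left to right, is a 1,3-dipolar cycloaddition of a nitrile sulfide to an alkene. The nitrile sulfide `FC(F)[C:2]#[N+:8][S-:3]` is a chain of C2, N8 and S3: C2 carries a difluoromethyl group and is joined by a triple bond to N8, which bears a formal positive charge, and S3 at the end of the chain bears a formal negative charge. The alkene `C[C:5](C)=[CH:1]C1CC1` has its double bond between C1 and C5. C5 carries two methyl groups, and C1 carries one hydrogen and a cyclopropyl group. The product `C[C:5]1(C)[S:3][N:8]=[C:2](C(F)F)[C@H:1]1C1CC1` is a molecule without formal charges, built on a five-membered ring of S3, N8, C2, C1 and C5. In this ring, C2-N8 is drawn as a double bond, and C1-C5 drops to a single bond. C2 has three neighbours: N8, C1 and the carbon of the difluoromethyl group. C5 has four: S3, C1 and the two methyl carbons. C1 is drawn as a stereocentre, with C2, C5, the cyclopropyl group and its hydrogen around it. A reaction energy is the difference between the separate, relaxed molecules of the two sides; one set of geometries, optimised at B3LYP-D3(BJ)/def2-SVP, serves both levels; the energies are electronic, in the gas phase. The reaction energy of this step is -52.9 kcal/mol at B3LYP-D3(BJ)/def2-SVP, -47.7 kcal/mol at B3LYP-D3(BJ)/def2-TZVP; the shift is +5.2 kcal/mol. For this class (792 counted steps), the median shift is +3.6 kcal/mol, with eight of ten between +2.7 kcal/mol and +4.7 kcal/mol; among those counted, this step lies over that span. Given a further step of the class, add 3.6 kcal/mol to the value at B3LYP-D3(BJ)/def2-SVP, and the result estimates that step's reaction energy at B3LYP-D3(BJ)/def2-TZVP; 1.1 kcal/mol is the margin (how far that span reaches from its median); the margin is on the shift between the two levels alone, not on how accurate either level is. Worked on this step, -52.9 kcal/mol plus 3.6 kcal/mol makes -49.3 kcal/mol; the value computed at B3LYP-D3(BJ)/def2-TZVP is -47.7 kcal/mol; the difference, 1.6 kcal/mol, is outside the margin. With the geometries unchanged, a better level, ωB97M-V/def2-TZVP, gives this step a reaction energy of -60.9 kcal/mol.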